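`CC[C:1]1=[C:8](Cl)[CH2:5][N:4]=[N:3][CH2:2]1`

The bonds that have to break are C5-N4 and C2-N3, and the reaction that breaks them is `CC[C:1]1=[C:8](Cl)[CH2:5][N:4]=[N:3][CH2:2]1>>CC[C:1]([C:8](Cl)=[CH2:5])=[CH2:2].[N:4]#[N:3]`. The step drawn here, read from left to right, is a retro-Diels-Alder loss of dinitrogen from a 3,6-dihydropyridazine to a diene.

The reactant `CC[C:1]1=[C:8](Cl)[CH2:5][N:4]=[N:3][CH2:2]1` is a single six-membered ring. Going round it from the carbon that bears the ethyl group, the ring atoms are C1, C8, C5, N4, N3 and C2, and C2 is bonded back to C1. Two double bonds are drawn in the ring: C8-C1 between the two substituted carbons, and N3-N4 between the two nitrogens. C1 bears the ethyl group and C8 bears the chlorine atom. C5 and C2 are methylene carbons, and each links a nitrogen to a substituted carbon: C5 joins N4 to C8, and C2 joins N3 to C1. N3 and N4 carry no hydrogen and no substituent. The two sides of the ring differ as drawn, with the methylene carbon C5 next to the chlorine-bearing carbon and the methylene carbon C2 next to the ethyl-bearing carbon.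

Two bonds break, C5-N4 and C2-N3, and these are the two carbon-nitrogen links of the ring. No bond forms between atoms that are unbonded in the reactant; each remaining change is one of order in a bond already present. C5-C8 rises to a double bond, C1-C2 rises to a double bond, and C8-C1 drops to a single bond. N3-N4 is the triple bond of the departing dinitrogen `N#N`. The organic product `[CH2:5]=[C:8](Cl)[C:1](=[CH2:2])CC` has no ring: it is an open chain with a methylene end at C5 and another at C2, and it keeps the chlorine atom on C8 and the ethyl group on C1.

Both barriers count from the reactant at its lowest located minimum, at B3LYP-D3(BJ)/def2-SVP, with geometries and harmonic frequencies of that level, as an ideal gas at 298.15 K and 1 atm; in this class one molecule passes through the saddle point. From electronic to Gibbs free energy a barrier adds three changes: zero-point energy, thermal enthalpy, and entropy times minus the temperature. 11.4 kcal/mol in electronic energy, 9.9 kcal/mol in free energy: a correction of -1.5 kcal/mol. Four in five of 337 counted reactions of the class show a correction from -2.3 kcal/mol to -1.3 kcal/mol, median -1.9 kcal/mol; here it lies inside that range. For a further reaction of the class: its electronic barrier less 1.9 kcal/mol, margin 0.6 kcal/mol: enough in at least four of five counted reactions. Here: 11.4 kcal/mol less 1.9 kcal/mol leaves 9.5 kcal/mol, against 9.9 kcal/mol computed: 0.4 kcal/mol apart, inside the margin.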